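How high is the barrier for `C[Si](C)(C)C[N:5]=[N+:3]=[N-:2].C/[CH:4]=[CH:6]\C=O>>C[Si](C)(C)C[N:5]1[N:3]=[N:2][C@H:4](C)[C@@H:6]1C=O`, and how far have the new bonds come at its transition state?

On seeing the two structures, the forecaster thought that an electron-poor alkene would be meeting an electron-rich alkyl azide. Let us set that thought beside the drawing. As drawn, from left to right, this step is a 1,3-dipolar cycloaddition of an azide to an alkene. Partner A is `C[Si](C)(C)C[N:5]=[N+:3]=[N-:2]`, which bears N2, N3 and N5, and partner B is `C/[CH:4]=[CH:6]\C=O`, which bears C4 and C6. The drawing shows N5 carrying the trimethylsilylmethyl group, with N3 in the middle of the chain and N2 at its end. C4 carries a methyl group and C6 carries the aldehyde group. Two bonds form, N5-C6 and N2-C4, and the product holds a ring of five atoms. N5-N3 drops to a single bond, and C6-C4 drops to a single bond.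

Now follow the reasoning toward the lengths. The forecaster reasoned that the aldehyde would withdraw density through conjugation and make C4 the electrophilic site. It mistook N2 for the most nucleophilic end, which in an azide is the substituted nitrogen, here N5. On that mistaken premise, N2-C4 should be the shorter bond at the transition state. N5-C6 would be noticeably longer, since N5 would carry the substituent and C6 would be the less electrophilic carbon.

The height needs a separate thought. The forecaster judged that an azide would be a poor dipole. It reasoned that the alkene would lose conjugation. It thought that the pairing of these two partners should bring the orbital gap down somewhat. The forecaster judged the height of the barrier from that balance.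

The place of the transition state along the path is the last thing to weigh. The forecaster argued that two strong sigma bonds would replace weaker pi bonds. It assumed that the step would be clearly exothermic. The transition state should therefore be early, with both forming bonds still well beyond their final lengths.

Now to the calculation, and to the geometry. At the transition state the reacting atoms form a ring of five atoms, and the carbonyl group on C6 is s-trans. Take the new bond at C4. The optimised structure has an N2-C4 distance of 2.03 Å at the transition state. The forecast of 2.05 Å for N2-C4 is 0.02 Å longer than the calculated value and counts as a hit. At C6 the same structure has an N5-C6 distance of 2.16 Å. The forecast of 2.35 Å for N5-C6 is 0.19 Å longer than the calculated value. At the close of the path the two bonds stand at an N2-C4 distance of 1.49 Å at the product end of the path and an N5-C6 distance of 1.46 Å.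

How far have the bonds come, then? Here by bond order is meant the Wiberg bond order in the IAO basis, by charge the IAO charge, at B3LYP-D3(BJ)/def2-SVP. The bonds of the two partners carry an N5-N3 bond order of 1.48 at the transition state, a C6-C4 bond order of 1.43 and an N3-N2 bond order of 2.00. N2-C4 stands at 44% of its change in bond order, and N5-C6 stands at 32% of its change in bond order. On average the two forming bonds stand at 38% of their change in bond order. Along the path the bonds change in one stage. The blind forecast that the transition state would be early holds: this is an early transition state.

That leaves the height of the barrier, the first part of your question. Unless something else is named, an energy here is an electronic energy at ωB97M-V/def2-TZVP on geometries from B3LYP-D3(BJ)/def2-SVP in the gas phase and a barrier is counted from the separated molecules. Bending the two partners into shape comes at a price, and the electronic distortion energy of partner A at B3LYP-D3(BJ)/def2-SVP in the gas phase, 24.4 kcal/mol, is larger than that of partner B, 9.1 kcal/mol. Once they are in place, the calculation has an electronic interaction energy of -22.1 kcal/mol between the two distorted partners at the transition state at B3LYP-D3(BJ)/def2-SVP in the gas phase. Over the whole step there is a reaction energy of -31.4 kcal/mol between the separate, relaxed molecules of the two sides, in electronic energy at ωB97M-V/def2-TZVP//B3LYP-D3(BJ)/def2-SVP in the gas phase. One figure for the climb is an 11.3 kcal/mol barrier above the separated molecules, in electronic energy at B3LYP-D3(BJ)/def2-SVP in the gas phase. The figure for your question is a 17.1 kcal/mol barrier above the separated molecules, in electronic energy at ωB97M-V/def2-TZVP//B3LYP-D3(BJ)/def2-SVP in the gas phase. The blind forecast of 21.0 kcal/mol for the barrier in electronic energy above the separated molecules at ωB97M-V/def2-TZVP//B3LYP-D3(BJ)/def2-SVP in the gas phase lies 3.9 kcal/mol over the calculated value.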